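`CC(C)Oc1cc2[c:5]([C:3](=[O:1])[O-:10])[n:7][o:4][c:2]2cc1F`

Two bonds have to break in this step, C3-C5 and N7-O4, and the drawing marks no bond that forms. Here is the reaction as drawn: `CC(C)Oc1cc2[c:5]([C:3](=[O:1])[O-:10])[n:7][o:4][c:2]2cc1F>>CC(C)Oc1cc([C:5]#[N:7])[c:2]([O-:4])cc1F.[C:3](=[O:1])=[O:10]`. The step drawn here, read from left to right, is a Kemp decarboxylation, in which a 1,2-benzisoxazole-3-carboxylate loses carbon dioxide as the N-O bond breaks, drawn as one step.

Read the left-hand side with me. You have `CC(C)Oc1cc2[c:5]([C:3](=[O:1])[O-:10])[n:7][o:4][c:2]2cc1F`, a benzene ring fused to a five-membered ring. Go round that five-membered ring and you meet C5, N7, O4, C2 and one unlabelled carbon shared with the benzene ring. C5 is bonded to N7, N7 to O4 and O4 to C2. C5 carries the carboxylate group, whose carbon is C3, with O1 and O10 on it, and the formal negative charge is drawn on O10. The benzene ring also carries a fluorine atom and an isopropoxy group, and you will find no label on either.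

Now take the right-hand side. C3 has gone off with O1 and O10 as carbon dioxide, `[O:1]=[C:3]=[O:10]`, a neutral molecule with two drawn double bonds, and O10-C3 rises to a double bond. What remains is `CC(C)Oc1cc([C:5]#[N:7])[c:2]([O-:4])cc1F`. The five-membered ring is gone, C5 and N7 now make up the cyano group, and O4 stays on C2. The formal negative charge has moved from O10 to O4.

You now have two breaking bonds to place on one path. Two conventions for what comes: energies are given in electronic energy at B3LYP-D3(BJ)/ma-def2-SVP (with p functions on hydrogen) in a conductor-like polarizable continuum model of acetonitrile and a barrier is counted from the minimum at the reactant end of the path, unless something else is named; the geometries were optimised in that medium too. Also, bond orders are Wiberg bond orders in the IAO basis. Along the path the bonds change in one stage. Do C3-C5 and N7-O4 change together or one after the other? Along the path N7-O4 changes before C3-C5.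

Walk along the path with your eye on N7-O4 and C3-C5: at 27% of the stretch of the path in which the bonds change, the electronic energy at B3LYP-D3(BJ)/ma-def2-SVP (with p functions on hydrogen) in a conductor-like polarizable continuum model of acetonitrile is 14.4 kcal/mol above the minimum at the reactant end of the path, with C3-C5 at 1.62 Å (bond order 0.78), N7-O4 at 1.78 Å (0.74).

Now look at C3-C5 and N7-O4 once more: at 56% of that stretch the energy is 21.4 kcal/mol, with C3-C5 at 1.81 Å (bond order 0.50), N7-O4 at 2.12 Å (0.36).

Note that the point at 56% of that stretch is not the path's end: its energy stands 46.1 kcal/mol above the minimum at the product end of the path. The calculation gives a reaction energy of -24.7 kcal/mol in electronic energy between the minima at the two ends of the path at B3LYP-D3(BJ)/ma-def2-SVP (with p functions on hydrogen) in a conductor-like polarizable continuum model of acetonitrile.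

How high is the barrier of this step? The path comes with a barrier that comes to 21.4 kcal/mol in electronic energy above the minimum at the reactant end of the path at B3LYP-D3(BJ)/ma-def2-SVP (with p functions on hydrogen) in a conductor-like polarizable continuum model of acetonitrile. Beside it stands a barrier that comes to 29.1 kcal/mol in electronic energy above the minimum at the reactant end of the path at ωB97M-V/def2-TZVP//B3LYP-D3(BJ)/ma-def2-SVP (with p functions on hydrogen) in a conductor-like polarizable continuum model of acetonitrile.

Where does the transition state lie? The two breaking bonds have made 56% of their change in bond order at the transition state, on average: by that measure (under 40% early, over 60% late) it is central; where it lies on the way, in per cent of the stretch, is another measure. And which of N7-O4 and C3-C5 has come further there? At the transition state, N7-O4 is further along than C3-C5.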